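The two reactants are `O=[C:9]=[CH:6]Cl` and `[CH2:2]=[CH:1]OCC`. In the first, C9 is the central carbon of the cumulated system, bound to oxygen on one side and to C6 on the other, and C6 bears a chlorine and a hydrogen. In the second, C1 carries the ethoxy oxygen and C2 is the unsubstituted methylene end of the double bond. The product `CCO[C@H:1]1[CH2:2][C@H:6](Cl)[C:9]1=O` is a four-membered ring with a carbonyl group. To reach it, C9-C1 forms and C6-C2 forms, C6-C9 drops to a single bond and C1-C2 drops to a single bond. The ethoxy-bearing carbon thus ends up next to the carbonyl carbon, and the chlorine-bearing carbon sits on the other side of that carbonyl carbon.

From these structures the forecaster reasoned that the chlorine would make the cumulated partner the better electrophile and would steady negative charge growing on that fragment. It reasoned that the ethoxy group would make the alkene a good donor, so that the barrier should lie below that of an unsubstituted pair. For the reaction energy the forecaster argued that two pi bonds would be traded for two sigma bonds. It expected the cost of the small ring and the loss of the cumulated system to offset only part of that release.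

A convention comes before any energy: energies are given in electronic energy at ωB97M-V/def2-TZVP//B3LYP-D3(BJ)/def2-SVP in the gas phase, unless something else is named, and a barrier is counted from the separated molecules. Concerning the height of the saddle point, the blind forecast of 13.0 kcal/mol for the barrier in electronic energy above the separated molecules at ωB97M-V/def2-TZVP//B3LYP-D3(BJ)/def2-SVP in the gas phase came out 8.7 kcal/mol too low. The blind forecast of -40.0 kcal/mol for the reaction energy in electronic energy between the separate, relaxed molecules of the two sides at ωB97M-V/def2-TZVP//B3LYP-D3(BJ)/def2-SVP in the gas phase came out 11.5 kcal/mol too low.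

One saddle point can be quoted with several values once the same geometries are evaluated with other methods: the barrier in electronic energy above the separated molecules in the gas phase, always with the saddle point and the minima on both sides as optimised at B3LYP-D3(BJ)/def2-SVP, comes to 16.3 kcal/mol at B3LYP-D3(BJ)/def2-SVP, 17.6 kcal/mol at M06-2X/6-31G(d), 21.6 kcal/mol at M06-2X/def2-TZVP, 19.1 kcal/mol at ωB97X-D/def2-SVP and 21.7 kcal/mol at ωB97M-V/def2-TZVP. Each of these can be set against the method of the geometry itself. With one replacement, in electronic energy in the gas phase, the change from B3LYP-D3(BJ)/def2-SVP to M06-2X/6-31G(d)//B3LYP-D3(BJ)/def2-SVP raises the barrier, counted from the separated molecules, by 1.3 kcal/mol. With the next, in electronic energy in the gas phase, the change from B3LYP-D3(BJ)/def2-SVP to ωB97X-D/def2-SVP//B3LYP-D3(BJ)/def2-SVP raises the barrier, counted from the separated molecules, by 2.8 kcal/mol. Finally, in electronic energy in the gas phase, the change from B3LYP-D3(BJ)/def2-SVP to M06-2X/def2-TZVP//B3LYP-D3(BJ)/def2-SVP raises the barrier, counted from the separated molecules, by 5.2 kcal/mol.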